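`C[C:9](C)=[CH:3]N.[H]/N=[C:1](\C)[NH2:4]`

C1-C3 forms, N4-C9 forms and C1-N4 breaks in this drawing: `C[C:9](C)=[CH:3]N.[H]/N=[C:1](\C)[NH2:4]>>[H]/N=[C:1](\C)[C@@H:3](N)[C:9](C)(C)[NH2:4]`. A carbon-carbon bond forms, a carbon-nitrogen bond forms, a carbon-nitrogen bond breaks and a carbon-carbon double bond becomes a single bond: this step and the other members of its class, steps that start from two molecules, taken from a public data set and computed anew, share this pattern of bonds. Membership goes by the changing bonds and by which of them share an atom, not by what else the molecules bear; the largest member has 10 non-hydrogen atoms. One molecule is an enamine: C3 bears a hydrogen and an amino group, and a double bond joins it to C9, which bears two methyl groups. The other is acetamidine: C1 bears a methyl group, a double bond to an imine nitrogen carrying one hydrogen, and a single bond to the amino nitrogen N4. The amino nitrogen N4 changes carbon, from C1 to C9. The new bond from C1 ends at C3, the enamine carbon with the amino group, and C9-C3 drops to a single bond. At the saddle point C1, C3, C9 and N4 form a ring of four atoms. What is new in the product: C1 now bears C3 in place of N4, C3 is a stereocentre bearing C1, C9, its amino group and a hydrogen, and C9 bears N4 beside its two methyl groups. One level throughout, B3LYP-D3(BJ)/def2-SVP, gas phase, geometries and harmonic frequencies included; in this class two molecules meet at the saddle point; each barrier is taken from the separated molecules. Vibrations keep half a quantum each even at absolute zero: the zero-point energy; its change on the way to the saddle point goes into the barrier. This step's barrier: 53.0 kcal/mol in electronic energy, 53.9 kcal/mol with zero-point energy; the correction is +0.9 kcal/mol. Four in five of 210 counted steps of the class show a correction from +0.3 kcal/mol to +1.9 kcal/mol, median +1.1 kcal/mol; this step's correction lies inside that range. A margin of 0.8 kcal/mol around the electronic barrier plus 1.1 kcal/mol took in at least four in five of these steps: keep it for a further step. Here: 53.0 kcal/mol plus 1.1 kcal/mol makes 54.1 kcal/mol, against 53.9 kcal/mol computed: 0.2 kcal/mol apart, inside the margin.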